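`Brc1ccc[c:1]([N:7]=[N+:2]=[N-:6])[n:4]1`

At the reactant end of the path stands a pyridine ring with a substituent on each carbon next to its nitrogen: a bromine on one side and an azide group on the other. The ring nitrogen is N4. Its neighbour C1 carries the azide chain, with N7 bonded to C1, N2 in the middle bearing the formal positive charge, and N6 at the terminus bearing the formal negative charge. In this drawing N4 and N6 share no bond. The step under discussion is `Brc1ccc[c:1]([N:7]=[N+:2]=[N-:6])[n:4]1>>Brc1ccc[c:1]2[n:7][n:2][n:6][n:4]12`. The step drawn here, read from left to right, is an azide-tetrazole ring closure.

Reading across the arrow, one new bond appears: N4-N6 forms. It joins the terminus of the chain to the ring nitrogen, so a five-membered ring closes through C1, N7, N2, N6 and N4, and this ring shares C1 and N4 with the six-membered ring. The bromine stays on its carbon, and no bond is drawn as breaking. The formal charges of the azide chain are absent from the structure on the right. Bond orders are Wiberg bond orders in the IAO basis and charges are IAO charges. Two further bonds remain in place across the arrow and change in computed order, upward at C1-N7 and downward at N2-N6.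

Several matters are open. Where along the path does the transition state lie? How high is it? Does the path run in a single stage or in several? And where in the stretch of bond change does the new bond reach the midpoint of its change?

For the energies that bear on these questions, the level is B3LYP-D3(BJ)/def2-SVP in the gas phase and the energies are given in electronic energy, unless something else is named; a barrier is counted from the minimum at the reactant end of the path. The thing to look at in the molecule is the gap between the ring nitrogen and the terminal azide nitrogen, the pair N4 and N6. In the calculation, 26% into the stretch of the path in which the bonds change, the electronic energy at B3LYP-D3(BJ)/def2-SVP in the gas phase stands at 20.4 kcal/mol above the minimum at the reactant end of the path; N4-N6 is 2.19 Å long (bond order 0.23).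

The next place to look at is the saddle point itself. On the computed path, the transition state comes at 51% of the stretch of the path in which the bonds change. Judged by how far the bond changes have come, the transition state is early. For its height, the calculation yields a barrier in electronic energy above the minimum at the reactant end of the path at B3LYP-D3(BJ)/def2-SVP in the gas phase that comes to 22.7 kcal/mol, and beside it stands a barrier in electronic energy above the minimum at the reactant end of the path at ωB97M-V/def2-TZVP//B3LYP-D3(BJ)/def2-SVP in the gas phase that comes to 21.7 kcal/mol. As for the number of stages, the path has a single stage.

The new bond remains to be placed on the path. N4-N6 is half changed at 61% of the stretch of the path in which the bonds change.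

One more place on the path remains, at the close of the stretch, and again the pair N4 and N6 is the thing to read. By the calculation, 99% into the stretch of the path in which the bonds change, the electronic energy at B3LYP-D3(BJ)/def2-SVP in the gas phase stands at 10.0 kcal/mol above the minimum at the reactant end of the path; N4-N6 is 1.42 Å long (bond order 1.11). At 99% of that stretch the path is not yet at its end: the energy there lies 3.7 kcal/mol above the minimum at the product end of the path. The calculation gives a reaction energy of 6.3 kcal/mol in electronic energy between the minima at the two ends of the path at B3LYP-D3(BJ)/def2-SVP in the gas phase.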